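Which groups sit at the reacting atoms? The step is drawn as `CC[CH:4](CC)[CH2:7][S@:9](C)=[O:5]>>CC[C:4](CC)=[CH2:7].C[S:9][OH:5]`. As drawn, from left to right, this step is a sulfoxide syn elimination.

What does the left side hold? It holds one molecule, the sulfoxide. C4 is a tertiary carbon that carries two ethyl groups and the hydrogen H4. Its neighbour C7 is a methylene group bonded to S9. S9 bears a methyl group and the oxygen O5, and its configuration is drawn as defined.

What stands on the right? There are two molecules. One is an alkene, whose double bond joins C4 to the terminal methylene carbon C7. The other is a sulfenic acid, in which S9 is bonded to O5 and O5 to the former H4.

Which bonds change? H4-O5 is the new bond. H4-C4 breaks, and C7-S9 breaks. C4-C7 rises to a double bond. The sulfur-oxygen bond is drawn double on the left and single on the right.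

The level is B3LYP-D3(BJ)/def2-SVP in the gas phase, for geometries and harmonic frequencies too; in this class one molecule becomes two; both reaction energies are taken between the separate, relaxed molecules of the two sides, the reactant side's energy being taken off the product side's; free energies are for ideal gases at 298.15 K, each species at 1 atm; the entropy term of a correction is minus that temperature times the change of entropy, so a loss of entropy gives it a plus sign. For this step the calculation gives a reaction energy of 9.4 kcal/mol in electronic energy and of -6.3 kcal/mol in free energy: its correction is -15.7 kcal/mol. -13.5 kcal/mol is the entropy term by itself: splitting one molecule into two trades vibration for translation and rotation; the remaining -2.2 kcal/mol of the correction comes from zero-point energy and thermal enthalpy. Over all 8,900 computed steps in which one molecule becomes two, whatever their class, none larger than 27 non-hydrogen atoms, the corrections have -15.2 kcal/mol as their median, and four in five of them lie from -17.1 kcal/mol to -13.4 kcal/mol; where no class is known, the rule by the count of molecules serves: take 15.2 kcal/mol off the electronic reaction energy and keep a margin of 1.9 kcal/mol. That margin comes from the steps counted, most of which lose a small molecule, and does not hold for every class: many steps that split a molecule take off about 18 kcal/mol. In this one class 127 steps are counted: median correction -15.7 kcal/mol, four fifths of them between -17.3 kcal/mol and -14.5 kcal/mol; this step's own correction lies inside that range. The reaction energy in free energy of a further step of this class is estimated as its electronic reaction energy less 15.7 kcal/mol, the margin being 1.6 kcal/mol (how far that range reaches from its median: at least four in five of the counted steps stay within that margin); such a margin covers the correction alone and says nothing of how accurate either reaction energy is. Here the rule by the count of molecules yields -5.8 kcal/mol and the calculation -6.3 kcal/mol: a gap of 0.5 kcal/mol, inside that rule's margin of 1.9 kcal/mol. The class's rule on this step: 9.4 kcal/mol less 15.7 kcal/mol gives -6.3 kcal/mol, which is the computed value to the tenth; on this step the class's rule is the closer of the two.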